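`CC[N-:6]/[N+:4](C)=[N:8]/C.FC(F)(F)[C:2]#[CH:3]`

Five atoms make up the ring in which the bonds change at the saddle point: N6, N4 and N8 of one reactant, C2 and C3 of the other. The reaction as drawn is `CC[N-:6]/[N+:4](C)=[N:8]/C.FC(F)(F)[C:2]#[CH:3]>>CC[N:6]1[N:4](C)[N:8](C)[C:2](C(F)(F)F)=[CH:3]1`. The step drawn here, read from left to right, is a 1,3-dipolar cycloaddition of an azimine to an alkyne.

In the three-nitrogen chain, N6 carries the ethyl group and a negative formal charge, N4 carries a methyl group and a positive formal charge, and N8 carries a methyl group and a double bond to N4. In the other reactant, C2 carries the trifluoromethyl group, C3 carries a hydrogen, and a triple bond joins the two carbons. Two bonds form, N8-C2 and N6-C3. N8-N4 drops to a single bond, and C2-C3, triple in the reactant, is drawn double in the product. The product as drawn has a five-membered ring with three adjacent nitrogen atoms and two carbon atoms, and it carries no formal charge.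

The saddle point and the minima on both sides were optimised at B3LYP-D3(BJ)/def2-SVP, and each other level enters as a single point on those optimised structures. How high is the barrier at the level of the geometry? What do the other levels give for this saddle point, and how far do their figures lie from the first? For the energies in this account, the level is B3LYP-D3(BJ)/def2-SVP in the gas phase and the energies are given in electronic energy, unless something else is named; a barrier is counted from the separated molecules.

The step has a barrier of 14.0 kcal/mol in electronic energy above the separated molecules at B3LYP-D3(BJ)/def2-SVP in the gas phase. The first single point yields a barrier of 19.1 kcal/mol in electronic energy above the separated molecules at M06-2X/def2-TZVP//B3LYP-D3(BJ)/def2-SVP in the gas phase. The second single point yields a barrier of 20.9 kcal/mol in electronic energy above the separated molecules at ωB97X-D/def2-TZVP//B3LYP-D3(BJ)/def2-SVP in the gas phase.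

Now the reaction energies, which compare the two ends of the step. The optimised minima give a -62.0 kcal/mol reaction energy in electronic energy between the separate, relaxed molecules of the two sides at B3LYP-D3(BJ)/def2-SVP in the gas phase. The first single-point level yields a -58.4 kcal/mol reaction energy in electronic energy between the separate, relaxed molecules of the two sides at M06-2X/def2-TZVP//B3LYP-D3(BJ)/def2-SVP in the gas phase. The second single-point level yields a -59.2 kcal/mol reaction energy in electronic energy between the separate, relaxed molecules of the two sides at ωB97X-D/def2-TZVP//B3LYP-D3(BJ)/def2-SVP in the gas phase.

What separates each single-point barrier from the barrier at the level of the geometry? For the first of these levels, in electronic energy in the gas phase, the change from B3LYP-D3(BJ)/def2-SVP to M06-2X/def2-TZVP//B3LYP-D3(BJ)/def2-SVP raises the barrier, counted from the separated molecules, by 5.1 kcal/mol. For the second, in electronic energy in the gas phase, the change from B3LYP-D3(BJ)/def2-SVP to ωB97X-D/def2-TZVP//B3LYP-D3(BJ)/def2-SVP raises the barrier, counted from the separated molecules, by 6.9 kcal/mol.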